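Question: how does the ring-closing step `N#CC[N:1]=[N+:9]=[N-:6].CC(C)(C)[CH:3]=[CH2:7]>>CC(C)(C)[C@H:3]1[N:1](CC#N)[N:9]=[N:6][CH2:7]1` proceed, what does its transition state look like, and how high is its barrier?

Start with the structures as drawn. Partner A is `N#CC[N:1]=[N+:9]=[N-:6]`, which bears N1, N6 and N9, and partner B is `[CH2:7]=[CH:3]C(C)(C)C`, which bears C3 and C7. In partner A a chain of three nitrogen atoms runs from N1 through N9 to N6, and N1 carries a cyanomethyl group while N6 is the free end of the chain. In partner B the double bond C3-C7 joins C3, which carries the tert-butyl group, to C7, a plain methylene end. The product `CC(C)(C)[C@@H:3]1[CH2:7][N:6]=[N:9][N:1]1CC#N` contains a ring of five atoms. To reach it, N1-C3 forms and N6-C7 forms, and C3-C7 and N1-N9 each drop to a single bond.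

What would one expect from these structures alone? The forecaster reasoned that N6 and C7 are the open termini of their partners and should carry the largest orbital coefficients. It reasoned that the tert-butyl group on C3 would resist the approach of N1, so that N1-C3 should stay longer than N6-C7 and be less formed. For the barrier the forecaster argued that an alkene with only alkyl substitution should react slowly with such a dipole. It thought that bringing the tert-butyl group alongside the cyanomethyl arm would cost further energy, and that tightening the complex would take away some motion.

Now the transition state. The reacting atoms form a ring of five atoms there, and the path has a single stage. The optimised saddle point has N1-C3 at 2.25 Å and N6-C7 at 2.06 Å at the transition state. Concerning the bond at the substituted carbon, the forecast of 2.32 Å for N1-C3 was 0.07 Å too long, which counts as a hit. The forecast of 2.12 Å for N6-C7 was 0.06 Å too long, which counts as a hit. How far has each bond come? For this question, by bond order is meant the Wiberg bond order in the IAO basis, by charge the IAO charge, at B3LYP-D3(BJ)/def2-SVP. In these terms N1-C3 stands at 29% of its change in bond order at the transition state, and N6-C7 stands at 41% of its change in bond order. On the matter of which bond has the advantage, the blind forecast that N6-C7 would be further along than N1-C3 at the transition state has the numbers leaning in its favour: they put N6-C7 ahead, though not by enough on every measure for a firm call. As for the place between the two ends of the path, this is an early transition state.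

What does it cost to bring the two partners into this shape? A convention for the energies is needed here: what follows is free energy (low modes after Grimme, 1 atm) at B3LYP-D3(BJ)/def2-TZVP on geometries from B3LYP-D3(BJ)/def2-SVP in the gas phase wherever nothing else is named, with each barrier counted from the complex of the two partners. In the calculation the 21.9 kcal/mol of electronic energy to distort partner A, the 8.5 kcal/mol of electronic energy to distort partner B and the electronic interaction energy of -19.3 kcal/mol between them add up to the barrier of 11.1 kcal/mol in electronic energy above the separated molecules at B3LYP-D3(BJ)/def2-SVP in the gas phase.

How high is the barrier itself? The climb from the complex is a barrier in free energy (low modes after Grimme, 1 atm) above the complex of the two partners at B3LYP-D3(BJ)/def2-TZVP//B3LYP-D3(BJ)/def2-SVP in the gas phase that comes to 20.6 kcal/mol. The step ends with a reaction energy of -14.5 kcal/mol in free energy (low modes after Grimme, 1 atm) between the minima at the two ends of the path at B3LYP-D3(BJ)/def2-TZVP//B3LYP-D3(BJ)/def2-SVP in the gas phase. Regarding the height, the blind forecast of 29.0 kcal/mol for the barrier in free energy (low modes after Grimme, 1 atm) above the complex of the two partners at B3LYP-D3(BJ)/def2-TZVP//B3LYP-D3(BJ)/def2-SVP in the gas phase was 8.4 kcal/mol too high. For steps of this kind the more reliable ωB97M-V/def2-TZVP puts the reaction energy about 11 kcal/mol lower than B3LYP-D3(BJ)/def2-TZVP does, which would make it about -26 kcal/mol in free energy for this step.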